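The forecaster saw the two drawn structures, the list of bonds that change, and the level and medium of the calculation; it saw no energy, no length and no bond order. The reactant is `C/C=C(\O)C(=O)C(N)=O`, labelled `C/[CH:2]=[C:3](\O)[C:9](=O)[C:4](N)=O`. In it a methyl-bearing alkene carbon, C2, is doubly bonded to C3, which carries a hydroxyl group. C3 is joined to the ketone carbon C9, and C9 is joined to the amide carbon C4. The product is `CC(C(N)=O)C(O)=C=O`, labelled `C[CH:2]([C:4](N)=O)[C:3](O)=[C:9]=O`. Reading the one drawing against the other shows what must happen. C9-C4 breaks, and C4-C2 forms, so the amide group moves from one end of the three-carbon chain to the other. C3-C2 drops to a single bond, and C9-C3 rises to a double bond. C9 thus ends as the middle carbon of a cumulated unit with its oxygen, while C2 ends as a saturated carbon bearing the methyl group, a hydrogen and the amide group. The reacting atoms C2, C3, C9 and C4 form a ring of four atoms at the transition state.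

From these structures the forecaster pictured the amide carbon bridging the chain, partly bonded to both C2 and C9. The forecaster reasoned that an uncatalysed shift of this kind in a neutral molecule should be costly. It reasoned that the conjugation of the enol with the two carbonyl groups would be interrupted on the way. The forecaster judged the amide carbon a poor partner for bridging, and it thought that donation from the nitrogen lone pair would be the cause. Some help was expected from the hydroxyl group on C3, which was thought to push electron density toward C9. The forecaster argued that the product should lie above the reactant in energy. It inferred that the transition state would therefore be shifted toward the product side. The new bond should then already be fairly short, and the old bond was expected to be stretched somewhat beyond it.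

Geometry comes first. The optimised saddle point has a single imaginary frequency of 779i cm-1, and along the path the bonds change in one stage. For the new bond the end of the journey is C4-C2 measuring 1.53 Å at the product end of the path. At the saddle point itself the calculation places C4-C2 measuring 2.12 Å at the transition state. The forecast of 1.98 Å for C4-C2 came out 0.14 Å too short, which counts as a hit. The bond that is given up starts with C9-C4 measuring 1.56 Å at the reactant end of the path. The stretched contact appears as C9-C4 measuring 2.08 Å at the transition state. On this second distance, the forecast of 2.04 Å for C9-C4 came out 0.04 Å too short, which counts as a hit.

The next question is how high the saddle point lies. A convention is needed for that: unless something else is named, an energy here is an electronic energy at ωB97M-V/def2-TZVP on geometries from B3LYP-D3(BJ)/def2-SVP in the gas phase, and a barrier is counted from the minimum at the reactant end of the path. The migration has a barrier in electronic energy above the minimum at the reactant end of the path at ωB97M-V/def2-TZVP//B3LYP-D3(BJ)/def2-SVP in the gas phase that comes to 77.7 kcal/mol. The blind forecast of 44.0 kcal/mol for the barrier in electronic energy above the minimum at the reactant end of the path at ωB97M-V/def2-TZVP//B3LYP-D3(BJ)/def2-SVP in the gas phase came out 33.7 kcal/mol too low.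

What remains is the position of the saddle point between the two minima, which is read from bond orders; by bond order is meant the Wiberg bond order in the IAO basis, by charge the IAO charge, at B3LYP-D3(BJ)/def2-SVP. The amide carbon is tied to its two neighbours by a C4-C2 bond order of 0.37 at the transition state and a C9-C4 bond order of 0.35. The backbone of the chain shows a C9-C3 bond order of 1.36 and a C3-C2 bond order of 1.25. Set against the values at the two ends of the path, C4-C2 stands at 40% of its change in bond order, and C9-C4 stands at 61% of its change in bond order. For the pair, the two forming and breaking bonds have made 51% of their change in bond order on average. As to where on the path this lies, the blind forecast that the transition state would be late does not hold: the transition state is central.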